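Read from the drawing `[CH:2]#[N+:6][O-:9].CS(=O)(=O)/[N:1]=[CH:8]/C>>CS(=O)(=O)[N:1]1[CH:2]=[N:6][O:9][C@@H:8]1C`, a hydrogen sits on C2, a methyl group on C8 and a methylsulfonyl group on N1. The step drawn here, read from left to right, is a 1,3-dipolar cycloaddition of a nitrile oxide to an imine. The left side holds two molecules. In `[CH:2]#[N+:6][O-:9]` the three atoms C2, N6 and O9 form a chain, with a triple bond between C2 and N6, a formal positive charge on N6 and a formal negative charge on O9. The partner `CS(=O)(=O)/[N:1]=[CH:8]/C` has its double bond between N1 and C8. The right side is one molecule, `CS(=O)(=O)[N:1]1[CH:2]=[N:6][O:9][C@@H:8]1C`, a ring of five atoms: one oxygen, two nitrogens and two carbons. Two bonds are new there: C2-N1 joins the carbon end of the nitrile oxide to the imine nitrogen, and O9-C8 joins the oxygen end of the nitrile oxide to the imine carbon. Each new bond links one end of the three-atom chain to one end of the imine double bond, so a ring closes. No bond is gone outright: C2-N6, triple on the left, is a double bond on the right, and N1-C8 drops to a single bond. The formal charges on N6 and O9 are absent from the product. C8 is a stereocentre in the product, and the drawing gives one configuration of it. For both reaction energies the reactant side's energy is taken off the product side's: a difference between the separate, relaxed molecules of the two sides; throughout this class two molecules become one; geometries, harmonic frequencies and energies are all computed at B3LYP-D3(BJ)/def2-SVP in the gas phase. This step has an electronic reaction energy of -38.4 kcal/mol; with zero-point energy it stands at -33.3 kcal/mol: a correction of +5.1 kcal/mol. Zero-point energy is what vibrations hold even at absolute zero; where two molecules join, part of their translation and rotation turns into new vibrations, which add to the product side's zero-point energy. Class aside, over 22,029 computed steps in which two molecules become one, none larger than 28 non-hydrogen atoms, +4.5 kcal/mol is the median correction, and from +3.4 kcal/mol to +5.6 kcal/mol lie four in five; a step of an unknown class can go by this: add 4.5 kcal/mol to its electronic reaction energy, give or take 1.1 kcal/mol. That count is mostly of cycloadditions, though, and a whole class of any kind can lie outside its margin. Counting this class alone, 74 steps give a median correction of +4.1 kcal/mol, four in five between +3.5 kcal/mol and +5.0 kcal/mol; this step's own correction lies over that range. The class's rule gives a further step's reaction energy with zero-point energy as its electronic reaction energy plus 4.1 kcal/mol, give or take 0.9 kcal/mol (how far that range reaches from its median); the margins told here describe the correction's spread, not the reaction energy's accuracy. For this step the coarser estimate is -33.9 kcal/mol, the computed value -33.3 kcal/mol: 0.6 kcal/mol away, inside the coarser rule's margin of 1.1 kcal/mol. The class's rule, worked likewise: -38.4 kcal/mol plus 4.1 kcal/mol gives -34.3 kcal/mol, 1.0 kcal/mol from the computed -33.3 kcal/mol, outside the class's margin of 0.9 kcal/mol; of the two the rule by the count of molecules lands nearer.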